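Read the reactant `[H]/[N:6]=[C:4](/C)[O:7][CH:9](C)O` as drawn. C4 carries a methyl group, a double bond to N6 and a single bond to O7. N6 bears one hydrogen. O7 is tied to C9, and C9 itself holds a hydrogen, a methyl group and a hydroxyl group. In the product `C[C:4](=[O:7])[NH:6][CH:9](C)O` the same C9, with the same three groups, sits on N6, and O7 is the oxygen of a carbonyl group at C4. So one bond breaks, C9-O7, and one bond forms, C9-N6. Between the two drawings N6-C4 drops to a single bond and C4-O7 rises to a double bond. The reacting atoms N6, C4, O7 and C9 make up a ring of four atoms at the transition state.

What would one make of this from the drawings alone? The forecaster reasoned that a shift of a saturated carbon through so small a ring should be costly, since the migrating carbon could not overlap well with both heteroatoms at once. It thought that the hydroxyl group on C9 would ease the cost, because its lone pair should steady the positive charge expected to build on C9 as the old bond stretches. The forecaster pictured a partly ionic arrangement in which both partial bonds would be long. It expected the breaking bond to be the shorter of the two in plain distance. It also expected the loss of the old bond to be further along at the saddle point than the gain of the new one, since the old bond would be depleted from a full single bond.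

The energies are electronic energies at B3LYP-D3/TZVP in the gas phase, each side as the set optimised it: the energies and the saddle point come from the RGD1 data set, which assigned the saddle point to this reaction with a trained classifier and reports no path followed from it at a DFT level. Ours are the bond orders (Wiberg, IAO basis) and the IAO charges, at B3LYP-D3(BJ)/def2-SVP on the set's geometries. The set lists the step the other way round, so the barrier at the set's level is counted from the set's energies of the saddle point and of the side told here as the reactant.

The optimised saddle point has C9-O7 at 2.28 Å and C9-N6 at 2.43 Å at the transition state. On the bond to oxygen, the forecast of 2.02 Å for C9-O7 came out 0.26 Å too short. For the bond to nitrogen the result is that the forecast of 2.12 Å for C9-N6 came out 0.31 Å too short. How much bonding does C9 keep to either neighbour? The bond-order analysis shows a C9-O7 bond order of 0.23 and a C9-N6 bond order of 0.23. Concerning the two changing bonds, the forecast that C9-O7 would be further along than C9-N6 at the transition state holds: at the transition state, C9-O7 is further along than C9-N6; by the shares of their change, 75% for C9-O7 and 23% for C9-N6. The backbone of the ring carries an N6-C4 bond order of 1.58 and a C4-O7 bond order of 1.37. Where does that place the saddle point between the two sides? The two forming and breaking bonds have made 49% of their change in bond order on average, and this is a central transition state.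

Now the energies. The calculation gives a barrier above the reactant that comes to 46.0 kcal/mol. The blind forecast of 37.0 kcal/mol for the barrier came out 9.0 kcal/mol too low. Comparing the two sides yields a reaction energy that comes to -8.6 kcal/mol. The way back from the amide has a reverse barrier of 54.6 kcal/mol above the product.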